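Look at the groups on the reacting atoms in `COC[C:5](CCC/[CH:1]=[CH:7]/[CH:8]=[CH2:6])=[CH2:2]>>COC[C@:5]12CCC[C@@H:1]1[CH:7]=[CH:8][CH2:6][CH2:2]2`. C5 carries a methoxymethyl group and a chain of three methylene carbons, and C2, its double-bond partner, is a bare methylene end. That chain runs to C1, which bears one hydrogen and is double-bonded to C7. C7 is joined to C8, and C8 is double-bonded to C6, another bare methylene end.

The step drawn here, read from left to right, is an intramolecular Diels-Alder reaction.

You can read off what has to change: C6-C2 forms and C1-C5 forms, while C8-C7 rises to a double bond and C6-C8, C7-C1 and C2-C5 each drop to a single bond. The drawn molecule on the right has a six-membered ring fused to a five-membered ring. The path we follow has a trans ring fusion at its saddle point.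

What would you expect from these structures alone? The forecaster reasoned that neither pi system carried an activating group, so the barrier should be that of an unactivated thermal cycloaddition. It expected the tether to lower that barrier by holding the two pi systems near each other. The forecaster thought the short tether would add some cost in reaching a trans fusion. It expected a further cost at C5, the carbon that would become fully substituted. Which bond should run ahead? The forecaster reasoned that C1-C5 would join two substituted carbons and would lag. It expected C6-C2, the bond between the two methylene ends, to be the more advanced one. It expected both bonds to form in a single concerted event with no intermediate. The forecaster pictured long, partly formed bonds at the transition state and judged it central.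

Now to the calculation. The level is B3LYP-D3(BJ)/def2-SVP in the gas phase, the energies are given in electronic energy and a barrier is counted from the minimum at the reactant end of the path, unless something else is named. Throughout, by bond order is meant the Wiberg bond order in the IAO basis.

Put your eye on C6-C2 and C1-C5. The point at 3% of the stretch of the path in which the bonds change has an electronic energy at B3LYP-D3(BJ)/def2-SVP in the gas phase of 11.4 kcal/mol above the minimum at the reactant end of the path, with 2.77 Å for C6-C2 (bond order 0.06), 2.62 Å for C1-C5 (0.06).

Where does the transition state lie? The transition state is reached at 48% of the stretch of the path in which the bonds change. The blind forecast that the transition state would be central does not hold: early or late is judged here by the bond orders: on average the two forming bonds have come 37% of their way at the transition state (early under 40%, late over 60%), which makes it early; the place on the way, in per cent of the stretch, is a second measure.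

How high is the climb? The calculation gives a barrier that comes to 25.7 kcal/mol above the minimum at the reactant end of the path, in electronic energy at ωB97M-V/def2-TZVP//B3LYP-D3(BJ)/def2-SVP in the gas phase. Beside it stands a barrier that comes to 21.7 kcal/mol above the minimum at the reactant end of the path, in electronic energy at B3LYP-D3(BJ)/def2-SVP in the gas phase. The blind forecast of 27.0 kcal/mol for the barrier in electronic energy above the minimum at the reactant end of the path at B3LYP-D3(BJ)/def2-SVP in the gas phase was 5.3 kcal/mol too high.

Do the two bonds change together or one after the other? C6-C2 and C1-C5 are about equally far along at the transition state. C6-C2 has made half of its change by 55% of the stretch of the path in which the bonds change, and C1-C5 has made half of its change by 58% of that stretch. On their sequence, the blind forecast that C6-C2 would change before C1-C5 along the path stays open: the calculation does not settle it.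

How many stages does the path run through? The forecast that the path would run in one stage holds: the path has a single stage.

Now go over the top and look again at C6-C2 and C1-C5. The point at 76% of the stretch of the path in which the bonds change has an electronic energy at B3LYP-D3(BJ)/def2-SVP in the gas phase of 7.0 kcal/mol above the minimum at the reactant end of the path, with 1.90 Å for C6-C2 (bond order 0.83), 1.94 Å for C1-C5 (0.73). The path goes on beyond the point at 76% of that stretch: the energy there is still 35.7 kcal/mol above the minimum at the product end of the path. The whole step has a reaction energy that comes to -28.7 kcal/mol between the minima at the two ends of the path, in electronic energy at B3LYP-D3(BJ)/def2-SVP in the gas phase.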